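What could the forecaster see, and what was hidden? It could see the drawn reaction, `CC(=O)O[CH2:7][CH2:5][Se@:2](C)=[O:1]>>CC(=O)O[CH:7]=[CH2:5].C[Se:2][OH:1]`, the list of bonds that change, and the method to be used. It could see no energy, no distance and no bond order. The reactant `CC(=O)O[CH2:7][CH2:5][Se@:2](C)=[O:1]` carries an oxygen on selenium, and a chain of two carbons links the selenium to the ester oxygen. C5 is the carbon bonded to Se2. C7 is its neighbour and bears both H7 and the acetoxy group. In the products `[CH2:5]=[CH:7]OC(C)=O` and `C[Se:2][OH:1]` the hydrogen sits on O1. H7-O1 forms, H7-C7 breaks and C5-Se2 breaks. C7-C5 rises to a double bond, and O1-Se2 drops to a single bond. Counting O1, Se2, C5, C7 and H7 gives a ring of five reacting atoms at the transition state.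

What did the forecaster make of this? The forecaster pictured a syn elimination in which all the changes would happen in a single motion. It reasoned that the oxygen on selenium is well placed and strongly basic. It reasoned also that a bond from carbon to selenium is weak and long, so the selenium fragment should leave readily. The step was therefore expected to be thermally easy. The forecaster mistakenly thought that the ester oxygen on C7 would make H7 somewhat less acidic (that oxygen's inductive pull should in fact make H7 more acidic), but it thought too that the oxygen lone pair would stabilise the growing double bond. The forecaster concluded that the acetoxy group should change the barrier neither way by much. The methyl group on selenium was expected to be a spectator. The forecaster assumed that a unimolecular cyclic step would be close to neutral in entropy, though it expected some loss of freedom. As for geometry, the weak C5-Se2 bond was expected to be considerably stretched. The H7-C7 bond should be only partly broken, with the hydrogen expected roughly midway to O1. The forecaster judged the hydrogen transfer and the loss of selenium to be synchronous, so it expected a central transition state.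

What must be known first? Whether the saddle point has the cyclic arrangement at all. The optimised structure has an angle H7-C7-C5-Se2 of 1° at the transition state, and it carries a single imaginary frequency of 1169i cm-1.

Which distance comes next? The bond to the moving hydrogen. It starts from an H7-C7 distance of 1.10 Å at the reactant end of the path. At the saddle point the calculation finds an H7-C7 distance of 1.33 Å at the transition state, and on this length the forecast of 1.35 Å for H7-C7 was 0.02 Å too long, which counts as a hit. The other side of the hydrogen shows an H7-O1 distance of 1.27 Å.

How far has selenium moved away from carbon? The starting value is a C5-Se2 distance of 2.00 Å at the reactant end of the path. The saddle point has a C5-Se2 distance of 2.47 Å at the transition state. The forecast of 2.40 Å for C5-Se2 was 0.07 Å too short, which counts as a hit.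

Distances alone do not say how far a bond has changed, and for that a scheme must be named: the charges are IAO charges and the bond orders are of Wiberg's kind, in the IAO basis, at B3LYP-D3(BJ)/def2-SVP. For the hydrogen's new bond, H7-O1 stands at 49% of its change in bond order at the transition state, and for its old one, H7-C7 stands at 49% of its change in bond order. For the bond to selenium, C5-Se2 stands at 41% of its change in bond order. The growing double bond shows a bond order of 1.31 for C7-C5. Over the whole set, on average the three forming and breaking bonds stand at 47% of their change in bond order, with a synchronicity of 0.94 at the transition state. Where on the path does the saddle point then lie? The blind forecast that the transition state would be central holds: the transition state is central.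

What moves in the imaginary mode? H7-O1 makes up 51% of the stretching of the three forming and breaking bonds in the imaginary mode, and H7-C7 makes up 49% of the stretching of the three forming and breaking bonds in the imaginary mode.

How high is the climb? That question needs a convention before any energy is given: what follows is free energy (low modes after Grimme, 1 atm) at ωB97X-D/def2-TZVP on geometries from B3LYP-D3(BJ)/def2-SVP in the gas phase wherever nothing else is named, with each barrier counted from the minimum at the reactant end of the path. The ends of the path are separated by a reaction energy in free energy (low modes after Grimme, 1 atm) between the minima at the two ends of the path at ωB97X-D/def2-TZVP//B3LYP-D3(BJ)/def2-SVP in the gas phase that comes to -2.2 kcal/mol. For the climb itself the computed result is a barrier of 27.1 kcal/mol in free energy (low modes after Grimme, 1 atm) above the minimum at the reactant end of the path at ωB97X-D/def2-TZVP//B3LYP-D3(BJ)/def2-SVP in the gas phase. Against that value, the blind forecast of 19.0 kcal/mol for the barrier in free energy (low modes after Grimme, 1 atm) above the minimum at the reactant end of the path at ωB97X-D/def2-TZVP//B3LYP-D3(BJ)/def2-SVP in the gas phase was 8.1 kcal/mol too low.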